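Student: How high is the barrier for opening this four-membered ring, and how far has the breaking bond come at the saddle point?

Begin with what the forecaster could see, and what not. It had the two drawn structures, the list of bonds that change, and the method and the medium. It had no number from the calculation.

The reactant is `C=[C:1]1[C-:7](N)[C@:4](C)(N)[N@H+:8]1C`. Its ring has four atoms: C1, C7, C4 and N8. C1 carries a methylene group outside the ring. C7 carries an amino group and a formal negative charge. C4 carries a methyl group and an amino group. N8 carries a methyl group, a hydrogen and a formal positive charge. The product is `C=[C:1](/[C:7](N)=[C:4](/C)N)[NH:8]C`, an open chain with no formal charges. Set the two drawings side by side: N8-C4 breaks, and C7-C4 rises to a double bond. N8 stays bonded to C1 in both drawings.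

Now the reasoning from the structures alone. The forecaster reasoned that the electron pair on C7 would push into the bond to C4 while N8 would leave with the pair of the breaking bond. It reasoned that N8 should be an excellent leaving group, since its departure would cancel a positive charge. The forecaster argued that no bond would have to be made and only one broken, because the carbanion would be there from the beginning. It thought that the new double bond would be stabilised by the amino groups on C7 and C4 and by conjugation through C1. The forecaster judged that opposite charges within one molecule would be poorly tolerated in the gas phase. From all this it expected a small barrier. It also expected a transition state that would look like the reactant, with the ring bond between N8 and C4 only somewhat stretched.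

Next, what the calculation gives, beginning with the geometry and the bonding. A word on definitions: bond orders are Wiberg bond orders in the IAO basis and charges are IAO charges, at B3LYP-D3(BJ)/def2-SVP on the data set's geometries. The saddle point has an N8-C4 distance of 1.75 Å at the transition state, and the calculation gives N8-C4 with a bond order of 0.64. On how far that bond has changed: N8-C4 has made 16% of its change in bond order. The two carbon-carbon bonds of the ring come out as C7-C4 with a bond order of 1.01 and C7-C1 with a bond order of 1.33. At the two atoms of the breaking bond the calculation gives C4 with a charge of 0.26 e and N8 with a charge of -0.16 e.

Then the energies, and a convention for them: barriers are counted from the reactant as the data set optimised it on its own; unless something else is named they are given in electronic energy, in the gas phase, at B3LYP-D3/TZVP. The RGD1 data set gives the energies, at B3LYP-D3/TZVP; ours, on the set's geometries, are the bond orders and charges, at B3LYP-D3(BJ)/def2-SVP; the set assigned the saddle point to this reaction with a trained classifier, and it reports no path followed from it at a DFT level. The data set lists this step in the opposite direction: the side told here as the reactant is the one that it lists as the product, and the barrier told here is counted from the data set's own energies of the saddle point and of that side. For the ring opening the calculation gives a barrier of 0.3 kcal/mol in electronic energy at B3LYP-D3/TZVP in the gas phase (above the reactant as the data set optimised it on its own). For the two sides it gives a reaction energy in electronic energy at B3LYP-D3/TZVP in the gas phase (between the molecules of the two sides, each as the data set optimised it on its own) that comes to -54.6 kcal/mol. For the way back it gives a reverse barrier in electronic energy at B3LYP-D3/TZVP in the gas phase (above the product as the data set optimised it on its own) that comes to 55.0 kcal/mol.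

That leaves the verdicts, item by item. On the barrier: the blind forecast of 7.0 kcal/mol for the barrier in electronic energy at B3LYP-D3/TZVP in the gas phase (above the reactant as the data set optimised it on its own) lies 6.7 kcal/mol over the calculated value. On the breaking bond: the blind forecast of 1.95 Å for N8-C4 at the transition state is 0.20 Å longer than the calculated value. On the position of the saddle point: the blind forecast that the transition state would be early holds: the saddle point is early.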